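Start with the ring of atoms in which the bonds change, and keep the reaction in front of you: `C1CO[B:9]([CH2:7][CH:4]=[CH2:8])O1.CC[CH:1]=[O:5]>>CC[C@@H:1]([CH2:8][CH:4]=[CH2:7])[O:5][B:9]1OCCO1`. How many atoms does that ring hold at the saddle point? Six: going round it you meet C1, O5, B9, C7, C4 and C8, and the shape is a chair.

Where do these atoms come from? Four of them belong to `[CH2:8]=[CH:4][CH2:7][B:9]1OCCO1`: the boron atom B9 and the three carbons of the allyl group. As drawn, B9 has three bonds, two to the oxygens of a five-membered ring and one to C7. C7 is a methylene carbon joined by a single bond to C4, and C4 carries the double bond to C8, a methylene end. The other two atoms belong to `CC[CH:1]=[O:5]`: C1 bears a hydrogen and an ethyl group, and it is double-bonded to O5.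

Now you go round the ring and ask what has to change to reach `[CH2:7]=[CH:4][CH2:8][C@H:1](CC)[O:5][B:9]1OCCO1`. On one side, B9-O5 forms. On the opposite side, C8-C1 forms, and this new bond joins the two carbon skeletons. C7-B9 breaks, so boron again has three bonds as drawn, all of them to oxygen. C4-C7 rises to a double bond, and C8-C4 drops to a single bond. O5-C1 drops to a single bond as well. You can count it off: two bonds form and one breaks, all in the same step. What do you have at the end? C7 is now the methylene end of the chain, and C1 carries four different groups: the hydrogen, the ethyl group, O5 and C8.

How high is the pass that leads there? No structure was relaxed in a solvent: each number there rests on single points at the gas-phase geometries and is set against the gas phase; energies are electronic, at B3LYP-D3(BJ)/def2-SVP, the barrier counted from the complex of the two partners; 0.5 kcal/mol or less counts as about the same. The calculation gives the step a barrier of 9.1 kcal/mol in the gas phase. With the conductor-like model, acetonitrile lowers the barrier by 1.0 kcal/mol; toluene lowers it by 0.5 kcal/mol: the second counts as about the same as in the gas phase. With SMD, acetonitrile lowers the barrier by 0.9 kcal/mol; toluene lowers it by 0.3 kcal/mol: the second counts as about the same as in the gas phase. For each solvent the two continuum models, the conductor-like one and SMD, give barriers within 0.5 kcal/mol of each other. The charges are IAO charges. The labelled atoms are C1 and O5 of the aldehyde group, the boron atom B9, and C7, C4 and C8 of the allyl group; at them B9-O5 and C8-C1 form, C7-B9 breaks, C4-C7 rises to a double bond, and C8-C4 and O5-C1 each drop to a single bond. At the transition state the labelled atoms bear 0.26 e less charge, signs aside, than at the reactant end of the path. Take 100 steps computed alike whose labelled atoms bear over 0.10 e less charge, signs aside, at the transition state: acetonitrile in the conductor-like model lowers the barrier in 31 of them, leaves it about the same in 36 and raises it in 33; this step is among the 31 with the lower barrier; in SMD acetonitrile lowers this step's barrier.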